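Which hydrogen stands closer to its new oxygen at the transition state of this step? The reaction as drawn is `C1[NH+:6](CCC1)[C@@:8]([O-:4])(c1c(c(nc2c1cccc2)O)Sc1ccc(Cl)cc1)OC.[nH:10]1cccc[c:2]1=[O:1]>>O([C@:8]([OH:4])(c1c2ccccc2nc(O)c1Sc1ccc(cc1)Cl)[N:6]1CCCC1)C.[n:10]1cccc[c:2]1[OH:1]`. The drawing shows a proton relay by way of 2-pyridone that turns a zwitterionic tetrahedral adduct into the neutral form.

In the substrate, C8 carries a methoxy group, a carbon of a fused ring system, O4 and N6. The ring carbon next to that attachment bears a sulfur atom, which links a chlorophenyl ring. O4 has the formal negative charge, and N6 has the formal positive charge and holds H6. The amine ring has five members. In the pyridone, N10 holds H10, and both N10 and O1 are bonded to C2, so one molecule offers a hydrogen on one atom and an open site on its neighbour.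

Two bonds form, O4-H10 and H6-O1, and two break, N6-H6 and N10-H10. H6 is bonded to N6 in the reactants and to O1 in the products; H10 is bonded to N10 in the reactants and to O4 in the products. O1-C2 drops to a single bond, and neither product carries a formal charge. C8-O4 and C8-N6 are drawn single on both sides. How long are the four bonds to H6 and H10 in the transition state, and what bond orders do they and the bonds at C8 have there?

The reactants have N6-H6 of length 1.04 Å at the path's reactant end and N10-H10 at 1.05 Å at the reactant end. At the transition state, O4-H10 at the saddle point, 1.15 Å, is shorter than H6-O1, 1.49 Å. For the two bonds that break, N6-H6 in the transition structure, 1.10 Å, is shorter than N10-H10, 1.34 Å. The products have O4-H10 of length 0.99 Å at the path's product end and H6-O1 at 1.00 Å in the path's last minimum.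

Here the Wiberg bond orders come from GFN2-xTB. The two forming bonds show an O4-H10 bond order of 0.50 at the saddle point and an H6-O1 bond order of 0.19. The two breaking bonds show an N6-H6 bond order of 0.69 and an N10-H10 bond order of 0.36. Around C8, the optimised structure has a C8-O4 bond order of 1.13 and a C8-N6 bond order of 0.81. In the pyridone part, the same structure has an O1-C2 bond order of 1.38.

How high is this transition state, and where does the step come out? For the energies, the measure is gas-phase electronic energy, from the minimum on the reactant side, save where noted; at the start of the path the molecules lie together as a single complex. A neural network potential named OrbMol v2 gave the energies and structures. The computation finds a 3.9 kcal/mol barrier. For the step as a whole, it gives a -3.5 kcal/mol reaction energy, between the path's two minima, where the products remain together as one complex. One initial conformer lies behind the barrier. The potential approximates ωB97M-V/def2-TZVPD. To agree with DFT on like steps, the energy of the saddle point was lowered by three tenths of a kcal/mol.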